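Let us put the molecule on the board and look at what sits where: `C[C:6](=O)[C@@:4]1(c2ccoc2)[CH:2]=[CH:7][CH:9]=[CH:5]1>>C[C:6](=O)[C@@H:2]1[C:4](c2ccoc2)=[CH:5][CH:9]=[CH:7]1`. C4 is the one saturated carbon of the five-membered ring, and it carries two groups: the acetyl group, bound through its carbonyl carbon C6, and the furyl group. Its ring neighbours C2 and C5 each carry a single hydrogen. We see the ring double bonds drawn at C2-C7 and C9-C5. Now we read the changes from left to right. C6-C4 breaks and C6-C2 forms, which moves the acetyl group to the next ring carbon. C4-C5 rises to a double bond and so does C7-C9, while C2-C7 and C9-C5 each drop to a single bond.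

The step drawn here, read from left to right, is a [1,5]-sigmatropic shift of an acyl group around a cyclopentadiene ring.

From the structures one would expect the acetyl group to be a good migrating group. The forecaster reasoned that the carbonyl carbon can accept electron density from the ring while the bonds change. The forecaster judged that this should ease the shift. For the end of the step, the forecaster expected the product to lie below the reactant. The furyl group would be conjugated with the ring diene on its doubly bonded carbon, and the acetyl group would sit on a carbon bearing hydrogen.

Now we want figures: energies are given in electronic energy at ωB97M-V/def2-TZVP//B3LYP-D3(BJ)/def2-SVP in the gas phase, unless something else is named, and a barrier is counted from the reactant at its lowest located minimum. For the shift itself, the calculation gives a 23.1 kcal/mol barrier in electronic energy above the reactant at its lowest located minimum at ωB97M-V/def2-TZVP//B3LYP-D3(BJ)/def2-SVP in the gas phase. The blind forecast of 22.0 kcal/mol for the barrier in electronic energy above the reactant at its lowest located minimum at ωB97M-V/def2-TZVP//B3LYP-D3(BJ)/def2-SVP in the gas phase came out 1.1 kcal/mol too low, which counts as a hit.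

Zero-point energy is the vibrational energy that every molecule keeps even at absolute zero. With that term the step shows a 22.0 kcal/mol barrier in electronic energy with zero-point energy above the reactant at its lowest located minimum at ωB97M-V/def2-TZVP//B3LYP-D3(BJ)/def2-SVP in the gas phase. In enthalpy we find a 21.8 kcal/mol barrier in enthalpy above the reactant at its lowest located minimum at ωB97M-V/def2-TZVP//B3LYP-D3(BJ)/def2-SVP in the gas phase. In free energy we reach a 22.7 kcal/mol barrier in free energy (harmonic, 1 atm) above the reactant at its lowest located minimum at ωB97M-V/def2-TZVP//B3LYP-D3(BJ)/def2-SVP in the gas phase. With the low modes treated apart we have a 22.3 kcal/mol barrier in free energy (low modes after Grimme, 1 atm) above the reactant at its lowest located minimum at ωB97M-V/def2-TZVP//B3LYP-D3(BJ)/def2-SVP in the gas phase. The other standard state brings a 22.7 kcal/mol barrier in free energy (harmonic, 1 M) above the reactant at its lowest located minimum at ωB97M-V/def2-TZVP//B3LYP-D3(BJ)/def2-SVP in the gas phase.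

Now we keep the geometries and change the method. The barrier in electronic energy above the reactant at its lowest located minimum in the gas phase, always with the saddle point and the minima on both sides as optimised at B3LYP-D3(BJ)/def2-SVP, comes to 19.0 kcal/mol at B3LYP-D3(BJ)/def2-SVP, 19.3 kcal/mol at B3LYP-D3(BJ)/def2-TZVP, 21.0 kcal/mol at M06-2X/6-31G(d) and 23.1 kcal/mol at ωB97M-V/def2-TZVP.

Last we surround the molecule with a continuum: going from the gas phase to the SMD (solvation model based on density) continuum model of acetonitrile at B3LYP-D3(BJ)/def2-SVP, in electronic energy, lowers the barrier, counted from the reactant at its lowest located minimum, by 1.2 kcal/mol.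

Where does the step lead? The path ends with a -3.6 kcal/mol reaction energy in electronic energy between the minima at the two ends of the path at ωB97M-V/def2-TZVP//B3LYP-D3(BJ)/def2-SVP in the gas phase. The calculation adds a -8.3 kcal/mol reaction energy in electronic energy between the separate, relaxed molecules of the two sides at ωB97M-V/def2-TZVP//B3LYP-D3(BJ)/def2-SVP in the gas phase. The blind forecast of -6.0 kcal/mol for the reaction energy in electronic energy between the separate, relaxed molecules of the two sides at ωB97M-V/def2-TZVP//B3LYP-D3(BJ)/def2-SVP in the gas phase came out 2.3 kcal/mol too high.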